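Notes to self, azide plus ynal step. The forecaster could see the structures, the bonds that change, the level, the medium and what was asked, and it could see no number from the calculation: no energy, no length, no bond order. Here is the reaction as drawn: `CS(=O)(=O)[N:1]=[N+:3]=[N-:6].C[C:7]#[C:5]C=O>>CS(=O)(=O)[n:1]1[n:3][n:6][c:7](C)[c:5]1C=O`. As drawn, from left to right, this step is a 1,3-dipolar cycloaddition of an azide to an alkyne. Partner A is `CS(=O)(=O)[N:1]=[N+:3]=[N-:6]`, which bears N1, N3 and N6, and partner B is `C[C:7]#[C:5]C=O`, which bears C5 and C7.

Reading the drawing comes before anything else. In the azide the three nitrogens stand in a row, with N3 in the middle carrying the formal plus charge and N6 at the end carrying the formal minus charge. N1 is bonded to the sulfur of the methylsulfonyl group. In the alkyne, C5 and C7 are joined by the triple bond, C5 carries the formyl group and C7 carries a methyl group. In the product drawing N1 is bonded to C5 and N6 is bonded to C7. The sulfonyl, formyl and methyl groups all stay where they were. The product ring has five members, three nitrogens and two carbons. That gives three questions to keep in mind: how high the barrier is, how long the two forming bonds are at the transition state, and what that transition state looks like.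

The forecaster reasoned that the sulfonyl group would pull electron density out of the azide. It reasoned that the formyl group would leave the alkyne electron-poor as well. The two partners should then be mismatched, and the forecaster concluded that this mismatch would decide the height of the barrier. For the distances, the forecaster mistook N6 for the more nucleophilic end, which in an azide is the substituted nitrogen, here N1, and argued that C7 would be the more electrophilic end of the alkyne. It expected N6-C7 to be the shorter of the two forming bonds at the transition state, with N1-C5 the longer one. The forecaster judged that the pi system would have reorganised to a midway point there, and that the transition state would be central.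

Now over to the calculation. The transition state has a single imaginary frequency of 417i cm-1. Unless something else is named, an energy here is an electronic energy at ωB97M-V/def2-TZVP on geometries from B3LYP-D3(BJ)/def2-SVP in the gas phase and a barrier is counted from the separated molecules. The climb comes out as a 19.0 kcal/mol barrier at ωB97M-V/def2-TZVP//B3LYP-D3(BJ)/def2-SVP in the gas phase, in electronic energy, above the separated molecules. The blind forecast of 19.0 kcal/mol for the barrier in electronic energy above the separated molecules at ωB97M-V/def2-TZVP//B3LYP-D3(BJ)/def2-SVP in the gas phase came out exactly right, which counts as a hit. Across the step the calculation has a reaction energy of -65.0 kcal/mol at ωB97M-V/def2-TZVP//B3LYP-D3(BJ)/def2-SVP in the gas phase, in electronic energy, between the separate, relaxed molecules of the two sides.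

A quick note on the frontier orbitals of the partners. Partner A has the HOMO of partner A at -8.2 eV at B3LYP-D3(BJ)/def2-SVP and the LUMO of partner A at -2.1 eV at B3LYP-D3(BJ)/def2-SVP. Partner B has the HOMO of partner B at -7.4 eV at B3LYP-D3(BJ)/def2-SVP and the LUMO of partner B at -1.8 eV at B3LYP-D3(BJ)/def2-SVP. Setting them crosswise, the gap from the HOMO of partner A to the LUMO of partner B at B3LYP-D3(BJ)/def2-SVP, 6.4 eV, is larger than the gap from the HOMO of partner B to the LUMO of partner A at B3LYP-D3(BJ)/def2-SVP, 5.3 eV.

Next, the geometry of the saddle point, one forming bond at a time. The optimised structure has N1-C5 at 2.14 Å at the transition state. The forecast of 2.28 Å for N1-C5 came out 0.14 Å too long, which counts as a hit. The partner bond on the far end of the azide comes in at N6-C7 at 2.18 Å. The forecast of 2.12 Å for N6-C7 came out 0.06 Å too short, which counts as a hit. For scale, the finished ring has N1-C5 at 1.38 Å at the product end of the path and N6-C7 at 1.37 Å.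

Distances alone leave the look of the transition state open, so bond orders are next. By bond order is meant the Wiberg bond order in the IAO basis, by charge the IAO charge, at B3LYP-D3(BJ)/def2-SVP. The bond order of N1-C5 at the transition state, 0.28, and that of N6-C7, 0.30, are about the same. The two bonds of the old multiple systems stand at a bond order of 2.15 for N3-N6 at the transition state and a bond order of 2.36 for C5-C7. In the motion across the saddle, N1-C5 makes up 36% of the stretching of the two forming bonds in the imaginary mode, and N6-C7 makes up 64% of the stretching of the two forming bonds in the imaginary mode. Along the path the bonds change in one stage, and along the path N1-C5 and N6-C7 change together. N1-C5 has made 24% of its change in bond order at the transition state, and N6-C7 has made 23% of its change in bond order. The two forming bonds have made 23% of their change in bond order on average. The blind forecast that the transition state would be central does not hold: this is an early transition state.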